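The forecaster thought of bending as soon as it saw `O=c1[nH]c(=O)n([C@H]2C[C@H](O)[C@@H](CO)O2)cc1-c1ccc([C:5]#[CH:3])s1.C1CCC([N:2]=[N+:7]=[N-:6])CC1>>O=c1[nH]c(=O)n([C@H]2C[C@H](O)[C@@H](CO)O2)cc1-c1ccc(-[c:5]2[cH:3][n:6][n:7][n:2]2C2CCCCC2)s1`. The drawing shows a cycloaddition of an azide to a terminal alkyne that gives the 1,5-triazole. The forecaster was given the structures, the changing bonds, the method and the questions, but no number.

Read the drawing from the left. The substrate is a uracil ring with a sugar on one ring nitrogen and a thiophene on a ring carbon. The thiophene carries the alkyne: C5 is bonded to the thiophene and C3 bears the terminal hydrogen. In the cyclohexyl azide, N2 is bonded to the cyclohexane ring, N7 is the middle nitrogen and N6 is the terminal one. Two bonds form, C3-N6 and C5-N2. The product carries a five-membered triazole ring on the thiophene.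

The forecaster reasoned that the azide had to bend strongly and the alkyne had to leave linearity before much bonding was repaid. It expected the thiophene to ease this cost slightly by stabilising charge developing at C5. The forecaster expected no special help from the cyclohexyl group. It also expected a penalty from that group standing next to the thienyl ring. The forecaster guessed a barrier from these costs.

The forecaster then turned to the two new bonds and guessed a length for each. It reasoned that the terminal carbon C3 could approach the terminal nitrogen N6 closely. The forecaster expected C5-N2 to be the longer contact because it joined two substituted centres. It also reasoned that the thienyl group would let C5 bond less while carrying developing charge.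

Now for the numbers. A neural network potential named OrbMol v2 gave both geometries and energies. The potential imitates ωB97M-V/def2-TZVPD. A small network taught on similar steps at the potential's target DFT level corrected both geometries and energies. The zero is the partners' complex, in gas-phase electronic energy. How high is the climb? The calculation finds an activation barrier of 28.8 kcal/mol. The blind guess of 21.0 kcal/mol for the barrier lies 7.8 kcal/mol under the calculated value. The step as a whole comes with a -62.7 kcal/mol reaction energy from one end of the path to the other. The start is one located arrangement of the partners, in one conformer, which need not be the lowest.

Next, the bonds themselves. GFN2-xTB yielded charges and Wiberg bond orders. Inside the substrate and the cyclohexyl azide, the computed structure has C3-C5 with a bond order of 2.48 at the saddle point and N7-N6 with a bond order of 2.05. The two new bonds show C3-N6 with a bond order of 0.33 and C5-N2 with a bond order of 0.23.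

A chemist wants distances too. The triazole ring of the product has C3-N6 at 1.35 Å at the product end of the path and C5-N2 measuring 1.36 Å at the path's product end. Against those stand the distances at the transition state. The optimised structure there has a C3-N6 distance of 2.07 Å in the transition state. The guess of 2.05 Å for C3-N6 is 0.02 Å shorter than the calculated value. Beside it stands C5-N2 measuring 2.18 Å at the saddle point. The guess of 2.25 Å for C5-N2 is 0.07 Å longer than the calculated value. The drawing leaves out a hydrogen bond from a hydroxyl hydrogen of the substrate to N2, present at the start.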